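Three bonds in `C1CO[B:7]([CH2:2][C:4]#[CH:8])O1.CC(C)(Br)[CH:5]=[O:1]>>CC(C)(Br)[C@H:5]([CH:8]=[C:4]=[CH2:2])[O:1][B:7]1OCCO1` need settling: C8-C5 forms, B7-O1 forms, C2-B7 breaks. As drawn, from left to right, this step is a propargylboration of an aldehyde, in which the far end of the triple bond takes the carbonyl carbon over a ring of six. Partner A is `[CH:8]#[C:4][CH2:2][B:7]1OCCO1`, which bears C2, C4, B7 and C8, and partner B is `CC(C)(Br)[CH:5]=[O:1]`, which bears O1 and C5.

I start with the drawing. C2 is the methylene on boron. C4 and C8 carry the triple bond, and C8 is its terminal carbon, with one hydrogen. C5 is the aldehyde carbon, O1 its oxygen. The neighbour of C5 holds bromine and two methyl groups. B7 stands in a ring of five with two oxygens and two carbons, and that ring stays intact in the product. Between the two sides, C4-C2 rises to a double bond, O1-C5 drops to a single bond, and C8-C4 goes from triple to double. In the product, C5 holds O1, C8 and the carbon with the bromine, and O1 holds B7.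

That leaves me with questions. Does the path stop at an intermediate? Does B7 bind O1 while C8 is still distant from C5? Which partner hands charge to the other? What does the bending cost?

I take the intermediate question now. The path has a single stage. Tracing C5, O1, B7, C2, C4, C8 and back to C5, I count a ring of six at the transition state. At that saddle point I have C8-C5 at 2.23 Å and B7-O1 at 1.55 Å and C2-B7 at 1.73 Å at the transition state. For scale, I take C8-C5 measuring 1.52 Å at the product end of the path, B7-O1 measuring 1.35 Å and C2-B7 measuring 1.58 Å at the reactant end of the path.

How far has each bond come? Bond orders are Wiberg bond orders in the IAO basis and charges are IAO charges, at B3LYP-D3(BJ)/def2-SVP. B7-O1 has covered 60% of the way to its product bond order at the transition state. C8-C5 has covered 29% of the way to its product bond order, and C2-B7 has covered 28% of the way to its product bond order. Does oxygen reach boron before the carbon leaves it? Along the path B7-O1 changes before C2-B7. Where on the path am I? The three forming and breaking bonds have made 39% of their change in bond order on average at the transition state, and the transition state is early.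

Now the charge. Partner B has given up 0.11 e of charge at the transition state, and partner A has taken up 0.11 e of charge at the transition state.

Next come the energies. The setting, unless another is named: electronic energy, ωB97M-V/def2-TZVP//B3LYP-D3(BJ)/def2-SVP, the gas phase, with a barrier measured from the separated molecules. What does each partner pay to reach its shape? The electronic distortion energy of partner B at B3LYP-D3(BJ)/def2-SVP in the gas phase, 12.4 kcal/mol, is smaller than that of partner A, 37.4 kcal/mol. Against that cost I set an electronic interaction energy of -48.4 kcal/mol between the two distorted partners at the transition state at B3LYP-D3(BJ)/def2-SVP in the gas phase.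

How high is the climb? The calculation gives a barrier of 5.4 kcal/mol in electronic energy above the separated molecules at ωB97M-V/def2-TZVP//B3LYP-D3(BJ)/def2-SVP in the gas phase. Where does the step end? It closes with a reaction energy that comes to -43.6 kcal/mol in electronic energy between the separate, relaxed molecules of the two sides at ωB97M-V/def2-TZVP//B3LYP-D3(BJ)/def2-SVP in the gas phase.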